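Let us put the step on the board: `O=C1CC[N+:6](=[CH2:9])[N-:8]1.FC(F)[C:4]#[CH:5]>>O=C1CC[N:6]2[CH2:9][CH:5]=[C:4](C(F)F)[N:8]12`. The bonds we have to make are C9-C5 and N8-C4. Nothing is drawn as broken outright, yet C9-N6 drops to a single bond and C5-C4 drops to a double bond. The new ring holds N6, C9, C5, C4 and N8.

The step drawn here, read from left to right, is a 1,3-dipolar cycloaddition of an azomethine imine to an alkyne. Partner A is `[CH2:9]=[N+:6]1CCC(=O)[N-:8]1`, which bears N6, N8 and C9, and partner B is `[CH:5]#[C:4]C(F)F`, which bears C4 and C5.

Now we look at what surrounds those atoms. Partner A is a five-membered ring that carries a carbonyl group. N8 is bonded to the carbonyl carbon and bears the formal negative charge, while N6 bears the formal positive charge and the methylene end, C9. On partner B, C4 carries the difluoromethyl group and C5 carries a hydrogen.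

That leaves us with several open questions. How far apart are the reacting atoms at the transition state? How far has each bond changed there? Which partner gives electrons? How high is the climb, and where does the step end?

We begin with the distances. The optimised transition state has 2.17 Å for C9-C5 and 2.32 Å for N8-C4 at the transition state. For scale, the product end of the path has a C9-C5 distance of 1.51 Å at the product end of the path and an N8-C4 distance of 1.39 Å.

Next we want a measure of progress, and the charges are IAO charges and the bond orders are of Wiberg's kind, in the IAO basis, at B3LYP-D3(BJ)/def2-SVP. How far has each forming bond come? C9-C5 stands at 33% of its change in bond order at the transition state, and N8-C4 stands at 21% of its change in bond order. The bond order of N8-C4 at the transition state, 0.24, is smaller than that of C9-C5, 0.35. And what of the bonds drawn as multiple? The transition state has a C9-N6 bond order of 1.40 at the transition state and a C5-C4 bond order of 2.52.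

Now we turn to the electrons. The gap from the HOMO of partner A to the LUMO of partner B at B3LYP-D3(BJ)/def2-SVP, 6.1 eV, is smaller than the gap from the HOMO of partner B to the LUMO of partner A at B3LYP-D3(BJ)/def2-SVP, 6.8 eV. At the transition state, partner A has given up 0.07 e of charge at the transition state, and partner B has taken up 0.07 e of charge at the transition state.

Where on the path does this structure lie? The saddle point is early, and the path runs in one stage.

That brings us to the energies, and here the level is PBE0-D3(BJ)/def2-SVP//B3LYP-D3(BJ)/def2-SVP in the gas phase, energies are told in free energy (low modes after Grimme, 1 atm) and a barrier is measured from the complex of the two partners, save where something else is named. How high is the climb? The calculation gives a barrier of 10.8 kcal/mol above the complex of the two partners, in free energy (low modes after Grimme, 1 atm) at PBE0-D3(BJ)/def2-SVP//B3LYP-D3(BJ)/def2-SVP in the gas phase. And where does the step end? The path closes with a reaction energy that comes to -58.7 kcal/mol between the minima at the two ends of the path, in free energy (low modes after Grimme, 1 atm) at PBE0-D3(BJ)/def2-SVP//B3LYP-D3(BJ)/def2-SVP in the gas phase. For steps of this kind the more reliable ωB97M-V/def2-TZVP puts the reaction energy about 10 kcal/mol higher than PBE0-D3(BJ)/def2-SVP does, which would make it about -49 kcal/mol in free energy for this step. For steps of this kind ωB97M-V/def2-TZVP puts the barrier about 5 kcal/mol higher than PBE0-D3(BJ)/def2-SVP does.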